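Student: How close can someone get to the barrier and the transition-state geometry of this cycloaddition from the drawn structures alone?

Let us begin with what the forecaster could see. It had the structures, the list of bonds that change, the level and the medium. It had none of the calculated energies, lengths or bond orders. The reaction is `C[C:6](C)=[C:7]=O.C1C[CH:9]=[CH:4]1>>C[C:6]1(C)[C:7](=O)[C@H:4]2CC[C@@H:9]12`, and partner A is `C[C:6](C)=[C:7]=O`, which bears C6 and C7, and partner B is `[CH:9]1=[CH:4]CC1`, which bears C4 and C9. As drawn, C6-C9 forms and C7-C4 forms, so a new four-membered ring is fused onto the four-membered ring that is already there. C6 carries two methyl groups, and C7 carries the oxygen.

The forecaster reasoned that C7 should be the electrophilic carbon of the ketene. It expected the alkene's pi bond to donate into the carbon-oxygen pi system at that carbon. The forecaster concluded that C7-C4 would be partly formed at the transition state, and that C6-C9 would still be long there. It thought that the two methyl groups on C6 should work against closure at that carbon. On the barrier, the forecaster argued that the ring alkene's easily deformed pi bond should help the reaction along, while it thought that the fused bicyclic product would keep the barrier from being very low. Balancing the two, it expected a moderate barrier from the complex. The forecaster judged that one developed bond, one long contact and a ketene beginning to bend should make a central transition state.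

Now to the calculation, geometry before energy. At the optimised saddle point the contact at the oxygen-bearing carbon shows a C7-C4 distance of 1.81 Å at the transition state. The forecast of 1.80 Å for C7-C4 is 0.01 Å shorter than the calculated value and counts as a hit. At the carbon with the two methyl groups the same structure has a C6-C9 distance of 2.79 Å. For this second contact, the forecast of 2.48 Å for C6-C9 is 0.31 Å shorter than the calculated value.

Lengths say where the atoms stand; bond orders say how much bonding is there. A word on definitions: the charges are IAO charges and the bond orders are of Wiberg's kind, in the IAO basis, at B3LYP-D3(BJ)/def2-SVP. By that count, the bond order of C7-C4 at the transition state, 0.55, is larger than that of C6-C9, 0.20. Set against the whole change that each bond has to make, C7-C4 has made 58% of its change in bond order at the transition state, and C6-C9 has made 21% of its change in bond order. Averaging is done for us as well: on average the two forming bonds stand at 39% of their change in bond order. On the place of the saddle point along the path, the blind forecast that the transition state would be central does not hold: the transition state is early.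

What remains is the height of the climb, and for that a convention is needed: barriers are counted from the complex of the two partners; unless something else is named they are given in electronic energy, in the gas phase, at ωB97M-V/def2-TZVP//B3LYP-D3(BJ)/def2-SVP. To see how the answer depends on the method, note that on the geometries optimised at B3LYP-D3(BJ)/def2-SVP, the saddle point's and those of the minima on both sides, the barrier in electronic energy above the complex of the two partners in the gas phase comes to 30.3 kcal/mol at B3LYP-D3(BJ)/def2-SVP, 33.3 kcal/mol at ωB97X-D/6-311+G(d,p), 33.0 kcal/mol at ωB97X-D/def2-SVP, 34.4 kcal/mol at ωB97X-D/def2-TZVP and 34.1 kcal/mol at ωB97M-V/def2-TZVP. The value to be judged is a 34.1 kcal/mol barrier in electronic energy above the complex of the two partners at ωB97M-V/def2-TZVP//B3LYP-D3(BJ)/def2-SVP in the gas phase. Regarding that height, the blind forecast of 21.0 kcal/mol for the barrier in electronic energy above the complex of the two partners at ωB97M-V/def2-TZVP//B3LYP-D3(BJ)/def2-SVP in the gas phase lies 13.1 kcal/mol under the calculated value.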